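How far along its path does the saddle point of this step lie, and where does it stand among the steps of its class?

Let us begin at the reactant end of the path, where every bond is still as the left side of this reaction draws it: `[BH3-:5][NH3+:8].FC(F)(F)c1ccc(C[CH:4]=[O:3])cc1>>[BH2:5][NH2:8].FC(F)(F)c1ccc(C[CH2:4][OH:3])cc1`. The step drawn here, read from left to right, is a transfer of two hydrogens from an amine borane to a carbonyl group.

Take the two molecules on the left one at a time. The amine borane `[BH3-:5][NH3+:8]` is a boron atom, B5, joined to a nitrogen atom, N8. B5 carries three hydrogens, one of them named H5. N8 also carries three hydrogens, one of them named H8. As drawn, B5 bears a formal negative charge and N8 a formal positive charge.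

The other molecule, `[O:3]=[CH:4]Cc1ccc(C(F)(F)F)cc1`, is an aldehyde. Its carbonyl carbon C4 is double-bonded to the oxygen O3 and carries one hydrogen and a methylene group. That methylene group links C4 to a benzene ring, and the ring bears a trifluoromethyl group at the para position. O3 carries nothing besides C4.

Now read across the arrow, atom by atom. H8 leaves nitrogen and ends on oxygen: H8-N8 breaks and H8-O3 forms. H5 leaves boron and ends on carbon: B5-H5 breaks and H5-C4 forms. That makes two bonds that form and two that break. With both hydrogens delivered, C4-O3 drops to a single bond.

The right side shows what has become of each molecule. The aldehyde is now the alcohol `[OH:3][CH2:4]Cc1ccc(C(F)(F)F)cc1`, in which O3 bears the former H8 as a hydroxyl group. C4 bears the former H5, its original hydrogen and the same methylene group, and the trifluoromethyl group remains in its place on the ring. The amine borane has become `[BH2:5][NH2:8]`, with two hydrogens on B5, two on N8 and no formal charges. The link between B5 and N8 is drawn as a single line on both sides of the arrow. Of the six hydrogens on the amine borane, H8 and H5 are the two that move, and the other four stay where they are. The bonds to watch along the path are therefore H8-O3, H5-C4, H8-N8 and B5-H5.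

How far a bond has come means the share that it has made of its change in Wiberg bond order between the path's two ends; energies are electronic, at B3LYP-D3(BJ)/def2-SVP, in the gas phase, counted from the complex of the two partners. 8.8 kcal/mol is the barrier, -18.8 kcal/mol the reaction energy. The saddle point in numbers: H8-O3 1.38 Å (bond order 0.28), H5-C4 1.37 Å (bond order 0.44), H8-N8 1.14 Å (bond order 0.61) and B5-H5 1.38 Å (bond order 0.50). On the mean the four forming and breaking bonds have come 39% of their way at the saddle point; the 97 steps of its class computed alike show a median of 38%, eight of ten between 35% and 41%: this step lies inside that span. Of these steps the half with a reaction energy of -15.3 kcal/mol or under has its saddle points at a median of 38%, the other half at 39%: within a point of each other: in this class the two halves do not part; this step is of the more downhill half. Taken class by class, 87 classes computed alike: the classes' saddle points lie at a median of 27% in the third with the most downhill median reaction energies (-107.9 kcal/mol to -31.5 kcal/mol), 39% in the middle third, 51% in the third at the uphill end (-9.5 kcal/mol to +39.7 kcal/mol); this step's class, at -15.3 kcal/mol, belongs to the middle third; for related steps textbooks know this direction, the more downhill the earlier the saddle point, as the Hammond postulate. In this step's class the bonds have come within 3 points of the class's median in eight of ten or more of the steps: so much to allow for on a next step of the class.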